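`Br[C:2]([CH:4]=[CH2:6])=[CH2:9].CCC[CH:7]=[O:5]`

We start at the board with what the structures show. Bromine sits on C2 of `Br[C:2]([CH:4]=[CH2:6])=[CH2:9]`, flanked by C4 and the methylene end C9, and C6 is the methylene end attached to C4. In `CCC[CH:7]=[O:5]` the carbonyl carbon C7 carries the propyl group and a hydrogen, and O5 is its oxygen. The whole step, as we draw it, is `Br[C:2]([CH:4]=[CH2:6])=[CH2:9].CCC[CH:7]=[O:5]>>CCC[C@@H:7]1[CH2:6][CH:4]=[C:2](Br)[CH2:9][O:5]1`. As drawn, from left to right, this step is a hetero-Diels-Alder reaction of a diene with a heterodienophile.

Let us walk round the product. Starting at O5, we pass C7, C6, C4, C2 and C9 and come back to O5, so the product holds a six-membered ring, with bromine still on C2 and the propyl group on C7. Two bonds form: C6-C7 and C9-O5. C6-C4 drops to a single bond, C2-C9 drops to a single bond, C7-O5 drops to a single bond, and C4-C2 rises to a double bond.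

We take the saddle point and the minima on both sides as optimised at B3LYP-D3(BJ)/def2-SVP. At that saddle point the reacting atoms form a ring of six atoms, and its shape is endo. Every other level we look at is a single point on those geometries. How high does the saddle point stand above the separated molecules? How much energy lies between the two sides of the step? And how far do those two numbers differ from level to level?

A word on our convention: unless something else is named, an energy here is an electronic energy at B3LYP-D3(BJ)/def2-SVP in the gas phase and a barrier is counted from the separated molecules. The calculation gives a barrier of 22.4 kcal/mol in electronic energy above the separated molecules at B3LYP-D3(BJ)/def2-SVP in the gas phase. For the two sides of the step, it arrives at a reaction energy of -27.6 kcal/mol in electronic energy between the separate, relaxed molecules of the two sides at B3LYP-D3(BJ)/def2-SVP in the gas phase.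

Now we keep the geometries and turn to M06-2X/6-31G(d). On those geometries we arrive at a barrier of 24.0 kcal/mol in electronic energy above the separated molecules at M06-2X/6-31G(d)//B3LYP-D3(BJ)/def2-SVP in the gas phase. For the two sides we have a reaction energy of -34.2 kcal/mol in electronic energy between the separate, relaxed molecules of the two sides at M06-2X/6-31G(d)//B3LYP-D3(BJ)/def2-SVP in the gas phase. Going from B3LYP-D3(BJ)/def2-SVP to M06-2X/6-31G(d)//B3LYP-D3(BJ)/def2-SVP, in electronic energy in the gas phase, raises the barrier, counted from the separated molecules, by 1.6 kcal/mol.

Next on the board is M06-2X/def2-TZVP, with the same functional on a different basis set. On the same geometries we now arrive at a barrier of 27.6 kcal/mol in electronic energy above the separated molecules at M06-2X/def2-TZVP//B3LYP-D3(BJ)/def2-SVP in the gas phase. The two sides of the step stand at a reaction energy of -28.5 kcal/mol in electronic energy between the separate, relaxed molecules of the two sides at M06-2X/def2-TZVP//B3LYP-D3(BJ)/def2-SVP in the gas phase. Going from B3LYP-D3(BJ)/def2-SVP to M06-2X/def2-TZVP//B3LYP-D3(BJ)/def2-SVP, in electronic energy in the gas phase, raises the barrier, counted from the separated molecules, by 5.2 kcal/mol.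

Then we keep that basis set and take another functional, which brings us to ωB97M-V/def2-TZVP. On the same geometries we come to a barrier of 27.5 kcal/mol in electronic energy above the separated molecules at ωB97M-V/def2-TZVP//B3LYP-D3(BJ)/def2-SVP in the gas phase. The two sides of the step stand at a reaction energy of -28.2 kcal/mol in electronic energy between the separate, relaxed molecules of the two sides at ωB97M-V/def2-TZVP//B3LYP-D3(BJ)/def2-SVP in the gas phase. Going from B3LYP-D3(BJ)/def2-SVP to ωB97M-V/def2-TZVP//B3LYP-D3(BJ)/def2-SVP, in electronic energy in the gas phase, raises the barrier, counted from the separated molecules, by 5.1 kcal/mol.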